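Which groups sit on the reacting atoms of `CC[C:2]#[N+:6][CH2-:9].C[C:3](C)=[CH:8]CC#N>>CC[C:2]1=[N:6][CH2:9][C@H:8](CC#N)[C:3]1(C)C`? C2 carries an ethyl group and is joined to N6, which carries C9, a methylene end with two hydrogens and a formal negative charge. In the alkene, C3 carries two methyl groups, and C8 carries one hydrogen and a methylene that bears the cyano group. As drawn, from left to right, this step is a 1,3-dipolar cycloaddition of a nitrile ylide to an alkene. As drawn, C2-C3 forms, C9-C8 forms, C2-N6 drops from a triple to a double bond, and C3-C8 drops to a single bond. The drawn product holds a ring of five atoms: C2, N6, C9, C8 and C3.

Before any barrier for this step is trusted, its level has to be named. The saddle point and the minima on both sides were optimised at B3LYP-D3(BJ)/def2-SVP, and ωB97M-V/def2-TZVP and ωB97X-D/6-311+G(d,p) are single points on that set of geometries. Three things have to be known. How far does each change of level shift the barrier, and in which direction? What does the barrier come to at each level? And what of the reaction energy? The setting, unless another is named: electronic energy, B3LYP-D3(BJ)/def2-SVP, the gas phase, with a barrier measured from the separated molecules.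

Start with the shifts. What does the first single-point level do? From B3LYP-D3(BJ)/def2-SVP to ωB97M-V/def2-TZVP//B3LYP-D3(BJ)/def2-SVP the barrier, counted from the separated molecules, rises by 3.1 kcal/mol; both barriers are in electronic energy in the gas phase. And the second single-point level? From B3LYP-D3(BJ)/def2-SVP to ωB97X-D/6-311+G(d,p)//B3LYP-D3(BJ)/def2-SVP the barrier, counted from the separated molecules, rises by 3.4 kcal/mol; both barriers are in electronic energy in the gas phase. With both shifts in hand, the barriers themselves can be asked for, in the same order of levels. The barrier in electronic energy above the separated molecules in the gas phase, always with the saddle point and the minima on both sides as optimised at B3LYP-D3(BJ)/def2-SVP, comes to 2.9 kcal/mol at B3LYP-D3(BJ)/def2-SVP, 6.0 kcal/mol at ωB97M-V/def2-TZVP and 6.3 kcal/mol at ωB97X-D/6-311+G(d,p).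

The reaction energy needs the same care. What separates the two sides of the step once each has relaxed? The calculation returns a reaction energy that comes to -71.0 kcal/mol between the separate, relaxed molecules of the two sides, in electronic energy at B3LYP-D3(BJ)/def2-SVP in the gas phase. Next stands a reaction energy that comes to -78.1 kcal/mol between the separate, relaxed molecules of the two sides, in electronic energy at ωB97M-V/def2-TZVP//B3LYP-D3(BJ)/def2-SVP in the gas phase. Then comes a reaction energy that comes to -78.7 kcal/mol between the separate, relaxed molecules of the two sides, in electronic energy at ωB97X-D/6-311+G(d,p)//B3LYP-D3(BJ)/def2-SVP in the gas phase.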